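Exam question: in the step `CC(=O)OC[N+:1]([BH3-:6])=[CH2:8]>>CC(=O)OC[N:1]([BH2:6])[CH3:8]`, which bonds change, how far have they come at the transition state, and how high is the barrier?

Boron B6 carries H6 and two further hydrogens, and it is bonded to N1, with a formal negative charge on B6 and a formal positive charge on N1. N1 is doubly bonded to the methylene end C8. Its third substituent is a methylene group linked through oxygen to the ester group. As drawn, from left to right, this step is a hydride shift from boron to carbon in the Lewis adduct of a borane and an imine. The step starts from the Lewis adduct of the borane and the imine, and the B-N bond stays; the saddle point and the path are computed here for that adduct alone, in the gas phase.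

Reading the two sides against each other, H6-C8 forms and B6-H6 breaks, while C8-N1 drops to a single bond and both formal charges are gone in the product. B6-N1 is drawn as a single bond on both sides.

How far apart do H6 and its two neighbours stand at the saddle point? The optimised structure has lengths of 2.09 Å for H6-C8 and 1.25 Å for B6-H6 at the transition state. For comparison, the two ends of the path have a B6-H6 distance of 1.22 Å at the reactant end of the path and an H6-C8 distance of 1.10 Å at the product end of the path.

How far has each bond changed there? In what follows, by bond order is meant the Wiberg bond order in the IAO basis, by charge the IAO charge, at B3LYP-D3(BJ)/def2-SVP. The saddle point has an H6-C8 bond order of 0.07 at the transition state and a B6-H6 bond order of 0.86. H6-C8 has made 7% of its change in bond order, and B6-H6 has made 12% of its change in bond order. The two bonds at nitrogen stand at a C8-N1 bond order of 1.57 and a B6-N1 bond order of 0.64. On average the two forming and breaking bonds stand at 10% of their change in bond order, and the transition state is early.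

What is the motion across the saddle point? The calculation finds a single imaginary frequency of 354i cm-1, and of the stretching of the two forming and breaking bonds in the imaginary mode, H6-C8 makes up 99%. Along the path the bonds change in one stage.

How high is the step, and where does it end? For the energies, what follows is electronic energy with zero-point energy at M06-2X/def2-TZVP on geometries from B3LYP-D3(BJ)/def2-SVP in the gas phase, with each barrier counted from the minimum at the reactant end of the path, wherever nothing else is named. The climb comes out as a barrier of 25.8 kcal/mol in electronic energy with zero-point energy above the minimum at the reactant end of the path at M06-2X/def2-TZVP//B3LYP-D3(BJ)/def2-SVP in the gas phase. The step closes with a reaction energy of -31.6 kcal/mol in electronic energy with zero-point energy between the minima at the two ends of the path at M06-2X/def2-TZVP//B3LYP-D3(BJ)/def2-SVP in the gas phase.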